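Every bond of each molecule stands on both sides of the step, and start and end share one drawing. In each the step is a turn about the bond from carbon to nitrogen in an N-aryl amide. Each axis joins a carbonyl carbon to a nitrogen that holds one hydrogen and one aromatic ring, and only the groups around that axis change place. OrbMol v2 (a neural network potential) yielded the structures and energies.

The first example is `CC(C)CCN1N=NC([C@H:1]1[C:4](=[O:3])[NH:7][c:6]1cnccc1)=[O:2]`, case A. Here C4 sits on C1, a carbon of a five-membered ring with a row of nitrogens, and the ring neighbour of C1 carries the carbonyl oxygen O2; the nitrogen beside C1 bears a branched alkyl chain, and C6 belongs to a pyridine ring. The side of O3 of case A is held by C6 at the outset and by H7 at the finish. C4-N7 of case A goes from 1.35 Å at the outset to 1.43 Å at the top and to 1.36 Å at the finish, and the contact H7···O2 of case A moves from 2.0 Å through 4.2 Å at the top to 4.4 Å. The group joined through C1-C4 of case A turns as well, and the group joined through N7-C6 of case A turns as well.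

The second example is `[C:13]([NH:12][c:11]1nc(n(cc1)[C@@H]1O[C@H](C)[C@H](CC1)O[C@H]1O[C@@H]([C@H]([C@H](O)[C@H]1O)N(C)C)C)=O)(=[O:9])/[C:10](C)=C/C`, case B. Its C13 sits on the alkene carbon C10, which also carries a methyl group, and C11 belongs to a six-membered pyrimidinone ring whose ring nitrogen bears a chain of oxygen-containing rings, one of them an amino sugar. The side of O9 of case B is held by C11 at the outset and by H12 at the finish. C13-N12 of case B moves from 1.38 Å through 1.44 Å at the top to 1.39 Å. C10-C13 of case B turns as well on the way.

The third example is `[NH:16]([c:17]1cc2c(Nc3cc(Br)ccc3)ncnc2cc1N1CCN(C)CC1)[C:14](C=C)=[O:18]`, case C. Its C14 bears a vinyl group, and C17 belongs to the benzene half of a quinazoline; the ring carbon beside C17 carries a methylpiperazine, and the pyrimidine half holds a bromophenylamino group. C17 and H16 of case C trade places: C17 is on the side of O18 at the outset, H16 at the finish. At the top C14-N16 of case C comes to 1.45 Å; it is 1.37 Å at the outset and 1.37 Å at the finish. N16-C17 of case C turns as well on the way.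

The potential approximates ωB97M-V with def2-TZVPD. How do the barriers rank? The scale is gas-phase electronic energy, from the starting minimum. The path crosses a saddle point 10.9 kcal/mol above the start for case B, and the calculation then gives a climb of 15.9 kcal/mol to the saddle point for case C. The remaining rotation passes a saddle point 21.1 kcal/mol above the start for case A. One starting conformer of each molecule was followed. The end of case B lies 4.7 kcal/mol above the start. Ranked by rising barrier: case B, case C, case A. The end minus the start of case C is 0.9 kcal/mol, too little to call one the lower. A single way over the top was located in each molecule, and others may exist. Counted from the start, the final form of case A is 6.7 kcal/mol higher. The molecules differ in more than the groups beside the axis.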